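In `O=C1CC[N+:9](=[CH2:7])[N-:8]1.C[C:5]#[C:3]C1CCC1>>C[C:5]1=[C:3](C2CCC2)[CH2:7][N:9]2CCC(=O)[N:8]21`, two bonds have to be made: C7-C3 and N8-C5. C7-N9 drops to a single bond. C3-C5, drawn as a triple bond on the left, stands as a double bond in the product. As drawn, from left to right, this step is a 1,3-dipolar cycloaddition of an azomethine imine to an alkyne.

On the left, C7 is a methylene carbon double-bonded to N9, which carries the positive formal charge, and its neighbour N8 carries the negative one. N8 and N9 are neighbours in a five-membered ring that also holds a carbonyl carbon and two methylene carbons. On the alkyne, C3 bears the cyclobutyl group and C5 the methyl group. C7, N9, N8, C5 and C3 then make up a new five-membered ring, which shares both nitrogen atoms with the old ring, and the product as drawn carries no formal charges.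

The saddle point and the minima on both sides were optimised at B3LYP-D3(BJ)/def2-SVP, and every other level is a single point on those geometries. How high is the barrier at the geometry's own level, what does each other level give for this saddle point, and what energy separates the two sides of the reaction? Energies are given in electronic energy at B3LYP-D3(BJ)/def2-SVP in the gas phase and a barrier is counted from the separated molecules, unless something else is named. The geometry's own level yields a barrier of 5.5 kcal/mol in electronic energy above the separated molecules at B3LYP-D3(BJ)/def2-SVP in the gas phase. The level that keeps the basis set of the optimisation comes next, with a barrier of 4.2 kcal/mol in electronic energy above the separated molecules at PBE0-D3(BJ)/def2-SVP//B3LYP-D3(BJ)/def2-SVP in the gas phase. Of the two levels that share a basis set of their own, one yields a barrier of 9.4 kcal/mol in electronic energy above the separated molecules at M06-2X/6-311+G(d,p)//B3LYP-D3(BJ)/def2-SVP in the gas phase. The other yields a barrier of 9.8 kcal/mol in electronic energy above the separated molecules at ωB97X-D/6-311+G(d,p)//B3LYP-D3(BJ)/def2-SVP in the gas phase. The series closes with a barrier of 10.2 kcal/mol in electronic energy above the separated molecules at ωB97M-V/def2-TZVP//B3LYP-D3(BJ)/def2-SVP in the gas phase.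

Now the reaction energies, in the same sequence of levels. The calculation starts from a reaction energy of -59.9 kcal/mol in electronic energy between the separate, relaxed molecules of the two sides at B3LYP-D3(BJ)/def2-SVP in the gas phase. The next level yields a reaction energy of -69.0 kcal/mol in electronic energy between the separate, relaxed molecules of the two sides at PBE0-D3(BJ)/def2-SVP//B3LYP-D3(BJ)/def2-SVP in the gas phase. The third entry is a reaction energy of -56.3 kcal/mol in electronic energy between the separate, relaxed molecules of the two sides at M06-2X/6-311+G(d,p)//B3LYP-D3(BJ)/def2-SVP in the gas phase. The fourth is a reaction energy of -59.6 kcal/mol in electronic energy between the separate, relaxed molecules of the two sides at ωB97X-D/6-311+G(d,p)//B3LYP-D3(BJ)/def2-SVP in the gas phase. The fifth is a reaction energy of -58.3 kcal/mol in electronic energy between the separate, relaxed molecules of the two sides at ωB97M-V/def2-TZVP//B3LYP-D3(BJ)/def2-SVP in the gas phase.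

How far does each single-point barrier stand from the barrier at the geometry's own level? Taking the levels in the same sequence, in electronic energy in the gas phase, the change from B3LYP-D3(BJ)/def2-SVP to PBE0-D3(BJ)/def2-SVP//B3LYP-D3(BJ)/def2-SVP lowers the barrier, counted from the separated molecules, by 1.3 kcal/mol. Next, in electronic energy in the gas phase, the change from B3LYP-D3(BJ)/def2-SVP to M06-2X/6-311+G(d,p)//B3LYP-D3(BJ)/def2-SVP raises the barrier, counted from the separated molecules, by 3.9 kcal/mol. For the level that shares its basis set with the previous one, in electronic energy in the gas phase, the change from B3LYP-D3(BJ)/def2-SVP to ωB97X-D/6-311+G(d,p)//B3LYP-D3(BJ)/def2-SVP raises the barrier, counted from the separated molecules, by 4.3 kcal/mol. Finally, in electronic energy in the gas phase, the change from B3LYP-D3(BJ)/def2-SVP to ωB97M-V/def2-TZVP//B3LYP-D3(BJ)/def2-SVP raises the barrier, counted from the separated molecules, by 4.7 kcal/mol.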